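Look at this the way the forecaster did, with nothing but the structures in front of you: `C[C:4](=O)[OH:8].NCC(O)(O)[CH3:3]>>C[C:4](=O)[CH2:3]C(O)(O)CN.[OH2:8]`. What comes to mind? The forecaster thought of a tight ring that H3 would have to cross from C3 to O8 with no catalyst to shuttle it.

Now read the drawing with me. Partner A is `[CH3:3]C(O)(O)CN`, which bears C3 and H3, and partner B is `C[C:4](=O)[OH:8]`, which bears C4 and O8. C3-C4 forms, H3-O8 forms, C3-H3 breaks and C4-O8 breaks. The reacting atoms C3, H3, O8 and C4 make up a ring of four atoms.

How high should that climb be? The forecaster expected poor orbital overlap for the moving hydrogen. It reasoned that a strong bond from a saturated carbon to hydrogen had to go in the same event as the carbon-oxygen bond at C4. It thought the neighbouring carbon with its two hydroxyl groups too mild to acidify H3, and it thought the amino group too distant to reach the reacting centre. The forecaster concluded that the poor bonding of the cyclic transition state would set the barrier, and that the value would lie in the range it linked with uncatalysed four-centre hydrogen migrations.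

And the geometry? The forecaster reasoned that H3 should sit somewhat past the midpoint between its partners. It expected C3-H3 to be clearly stretched, and it expected H3-O8 to be still longer than a finished hydroxyl bond. The forecaster concluded that the transition state would be neither clearly early nor clearly late but central.

Now you can open the calculation. One convention comes along with it: unless something else is named, an energy here is an electronic energy at ωB97M-V/def2-TZVP on geometries from B3LYP-D3(BJ)/def2-SVP in the gas phase, and a barrier is counted from the separated molecules. A first figure for the climb is a barrier of 81.2 kcal/mol in electronic energy above the separated molecules at B3LYP-D3(BJ)/def2-SVP in the gas phase. The second figure is a barrier of 87.3 kcal/mol in electronic energy above the separated molecules at ωB97M-V/def2-TZVP//B3LYP-D3(BJ)/def2-SVP in the gas phase. The blind forecast of 72.0 kcal/mol for the barrier in electronic energy above the separated molecules at ωB97M-V/def2-TZVP//B3LYP-D3(BJ)/def2-SVP in the gas phase was 15.3 kcal/mol too low.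

What sits at the top of that climb? The saddle point has a single imaginary frequency of 1482i cm-1. Which atoms carry that motion? Of the stretching of the four forming and breaking bonds in the imaginary mode, H3-O8 makes up 50%, and of the stretching of the four forming and breaking bonds in the imaginary mode, C3-H3 makes up 49%.

So where does H3 stand? Take the carbon side of it, where the computed path has C3-H3 measuring 1.10 Å at the reactant end of the path and C3-H3 measuring 1.33 Å at the transition state. The forecast of 1.38 Å for C3-H3 was 0.05 Å too long, which counts as a hit. Now the oxygen side, where the computed geometry pairs H3-O8 measuring 0.97 Å at the product end of the path with H3-O8 measuring 1.30 Å at the transition state. The forecast of 1.30 Å for H3-O8 was exactly right, which counts as a hit.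

Around C4, the optimised structure has C3-C4 measuring 2.04 Å and C4-O8 measuring 1.96 Å.

What does reaching this point ask of each partner? The electronic distortion energy of partner A at B3LYP-D3(BJ)/def2-SVP in the gas phase, 35.5 kcal/mol, is smaller than that of partner B, 62.7 kcal/mol. Set against that stands an electronic interaction energy of -17.1 kcal/mol between the two distorted partners at the transition state at B3LYP-D3(BJ)/def2-SVP in the gas phase.

How far have the bonds come? You need one definition for that: bond orders are Wiberg bond orders in the IAO basis and charges are IAO charges, at B3LYP-D3(BJ)/def2-SVP. On the new bonds, C3-C4 has made 37% of its change in bond order at the transition state, and H3-O8 has made 38% of its change in bond order. On the old bonds, C3-H3 has made 58% of its change in bond order, and C4-O8 has made 68% of its change in bond order. On average the four forming and breaking bonds stand at 50% of their change in bond order. The blind forecast that the transition state would be central holds: the saddle point is central.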